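`Fc1ccc([N:9]=[N+:2]=[N-:3])cc1.CC(=O)[C:6](C)=[CH2:4]`

The ring to keep in mind has five atoms, N9, N2, N3, C6 and C4: it is the ring of the reacting atoms at the saddle point of `Fc1ccc([N:9]=[N+:2]=[N-:3])cc1.CC(=O)[C:6](C)=[CH2:4]>>CC(=O)[C@@:6]1(C)[N:3]=[N:2][N:9](c2ccc(F)cc2)[CH2:4]1`. As drawn, from left to right, this step is a 1,3-dipolar cycloaddition of an azide to an alkene.

Reading the drawing: N9 carries the para-fluorophenyl group, N2 is the middle nitrogen of the azide, and N3 is its terminal nitrogen. On the alkene, C4 is the methylene end, and C6 bears a methyl group and the acetyl group. Two bonds form, N9-C4 and N3-C6, and these close the ring of the product. C4-C6 drops to a single bond, and N9-N2 drops to a single bond as well. The transition state is s-cis: the non-reacting carbonyl group on C6 has its oxygen on the same side of its bond to C6 as the double bond C4-C6.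

Keep in mind how these numbers were made. The saddle point and the minima on both sides were optimised at B3LYP-D3(BJ)/def2-SVP, and every other level here is a single point on those geometries.

So, the open questions. How high is the barrier at the geometry's own level? What number does each of the other levels give for it, and how far is that number from the reference? What happens to the reaction energy from level to level?

The setting, unless another is named: electronic energy, B3LYP-D3(BJ)/def2-SVP, the gas phase, with a barrier measured from the separated molecules. The calculation puts the saddle point at a barrier of 11.7 kcal/mol above the separated molecules, in electronic energy at B3LYP-D3(BJ)/def2-SVP in the gas phase. The whole step comes out with a -27.4 kcal/mol reaction energy between the separate, relaxed molecules of the two sides, in electronic energy at B3LYP-D3(BJ)/def2-SVP in the gas phase.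

Now the basis set changes, on the same geometries. Next comes a barrier of 15.8 kcal/mol above the separated molecules, in electronic energy at B3LYP-D3(BJ)/def2-TZVP//B3LYP-D3(BJ)/def2-SVP in the gas phase. For the whole step, these single points give a -20.4 kcal/mol reaction energy between the separate, relaxed molecules of the two sides, in electronic energy at B3LYP-D3(BJ)/def2-TZVP//B3LYP-D3(BJ)/def2-SVP in the gas phase. With B3LYP-D3(BJ)/def2-SVP as the reference, B3LYP-D3(BJ)/def2-TZVP//B3LYP-D3(BJ)/def2-SVP gives a barrier, counted from the separated molecules, that is 4.1 kcal/mol higher, in electronic energy in the gas phase.

Last, the basis set stays and a second functional comes in. Here the saddle point stands at a barrier of 20.0 kcal/mol above the separated molecules, in electronic energy at ωB97X-D/def2-TZVP//B3LYP-D3(BJ)/def2-SVP in the gas phase. The step as a whole comes to a -27.4 kcal/mol reaction energy between the separate, relaxed molecules of the two sides, in electronic energy at ωB97X-D/def2-TZVP//B3LYP-D3(BJ)/def2-SVP in the gas phase. With B3LYP-D3(BJ)/def2-SVP as the reference, ωB97X-D/def2-TZVP//B3LYP-D3(BJ)/def2-SVP gives a barrier, counted from the separated molecules, that is 8.3 kcal/mol higher, in electronic energy in the gas phase.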